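Two bonds have to be made and two broken in `FC(F)[c:9]1nc[cH:2][n:7][n:3]1.COc1cccc([C:8]#[CH:6])c1>>COc1cccc(-[c:8]2[c:9](C(F)F)nc[cH:2][cH:6]2)c1.[N:7]#[N:3]`: C9-C8 and C2-C6 form, C9-N3 and N7-C2 break. As drawn, from left to right, this step is a Diels-Alder reaction of a triazine or pyridazine with an alkyne in which dinitrogen leaves in the same kinetic step. From the saddle point the path followed at this level leads down to the aromatic ring and dinitrogen and passes the bicyclic adduct's geometry without stopping at a minimum.

What does the triazine bring to the reacting atoms? `FC(F)[c:9]1nc[cH:2][n:7][n:3]1` is a six-membered ring of three nitrogens and three carbons. N3 and N7 are neighbours, and they link C9 to C2 on one side of the ring; a nitrogen and a carbon with one hydrogen, both without labels, link C9 to C2 on the other. C9 carries a difluoromethyl group and no hydrogen, while C2 carries a single hydrogen.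

What does the alkyne bring? `[CH:6]#[C:8]c1cccc(OC)c1` is a benzene ring with a methoxy group and an ethynyl group in a meta relation. Its two alkyne carbons are different: C8 is bonded to the benzene ring, and C6 bears a hydrogen.

What is new in the products? `COc1cccc(-[c:8]2[cH:6][cH:2]cn[c:9]2C(F)F)c1` is a pyridine, a six-membered ring closed by C9-C8 and C2-C6, and C8-C6, a triple bond in the alkyne, is one of its ring bonds. C9 with its difluoromethyl group is bonded to C8 with its methoxyphenyl group, so these two substituents stand on neighbouring ring atoms. C2 and C6 are neighbours as well, each with one hydrogen. N3 and N7 are out of the ring as `N#N`, joined by a triple bond.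

Electronic energies in the gas phase, barriers from the separated molecules; both levels on geometries from B3LYP-D3(BJ)/def2-SVP. Between B3LYP-D3(BJ)/def2-SVP and ωB97M-V/def2-TZVP this step's barrier moves by +7.1 kcal/mol: from 16.7 kcal/mol to 23.8 kcal/mol. In its class 296 steps are computed alike, median move +4.1 kcal/mol; eight of ten are found in the span from +3.0 kcal/mol to +6.4 kcal/mol: this step lies over the upper end of that span. For a next step computed alike expect the barrier at ωB97M-V/def2-TZVP within 2.3 kcal/mol of its barrier at B3LYP-D3(BJ)/def2-SVP plus the class's median: among the steps counted the allowance covered eight of ten or more. With no median added, this step's two barriers, 16.7 kcal/mol and 23.8 kcal/mol, are 7.1 kcal/mol apart; adding the median gives 20.8 kcal/mol and leaves 3.0 kcal/mol: outside the allowance. None of the 296 steps counted is this step.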